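The ring of reacting atoms at the exo saddle point of `C[C:9](=[CH2:7])[C:8](F)=[CH2:3].C/[N:4]=[CH:1]/c1cccnc1>>C[C:9]1=[C:8](F)[CH2:3][C@@H:1](c2cccnc2)[N:4](C)[CH2:7]1` has six members: C3, C8, C9, C7, N4 and C1. The step drawn here, read from left to right, is a hetero-Diels-Alder reaction of a diene with a heterodienophile. The diene `[CH2:7]=[C:9](C)[C:8](=[CH2:3])F` has its methylene ends at C3 and C7, a fluorine on C8 and a methyl group on C9. The heterodienophile `C/[N:4]=[CH:1]/c1cccnc1` bears a pyridine ring on C1 and a methyl group on N4. Two bonds form, C3-C1 and C7-N4. C8-C9 rises to a double bond. C3-C8 drops to a single bond, C9-C7 drops to a single bond and C1-N4 drops to a single bond. The result is `C[C:9]1=[C:8](F)[CH2:3][C@@H:1](c2cccnc2)[N:4](C)[CH2:7]1`, with the fluorine on C8 and the methyl group on C9, at the two ends of the new double bond. The saddle point and the minima on both sides were optimised at B3LYP-D3(BJ)/def2-SVP in the gas phase; every other level here is a single point on those geometries. How far does the barrier differ from level to level on these structures, and in which direction? What becomes of the reaction energy? Energies are given in electronic energy at B3LYP-D3(BJ)/def2-SVP in the gas phase and a barrier is counted from the separated molecules, unless something else is named.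

Shifts come before barriers, and each is counted from the geometry's own level. Two levels carry the functional name of that level. For the first of them, going from B3LYP-D3(BJ)/def2-SVP to B3LYP/6-31G(d)//B3LYP-D3(BJ)/def2-SVP, in electronic energy in the gas phase, raises the barrier, counted from the separated molecules, by 11.3 kcal/mol. For the second, going from B3LYP-D3(BJ)/def2-SVP to B3LYP-D3(BJ)/def2-TZVP//B3LYP-D3(BJ)/def2-SVP, in electronic energy in the gas phase, raises the barrier, counted from the separated molecules, by 4.2 kcal/mol. Two further levels share one functional and differ in basis set. Here going from B3LYP-D3(BJ)/def2-SVP to M06-2X/6-31G(d)//B3LYP-D3(BJ)/def2-SVP, in electronic energy in the gas phase, raises the barrier, counted from the separated molecules, by 3.4 kcal/mol, and going from B3LYP-D3(BJ)/def2-SVP to M06-2X/def2-TZVP//B3LYP-D3(BJ)/def2-SVP, in electronic energy in the gas phase, raises the barrier, counted from the separated molecules, by 6.2 kcal/mol. The last level has a functional of its own: going from B3LYP-D3(BJ)/def2-SVP to ωB97M-V/def2-TZVP//B3LYP-D3(BJ)/def2-SVP, in electronic energy in the gas phase, raises the barrier, counted from the separated molecules, by 7.6 kcal/mol.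

The barriers themselves stand in the same order of levels, behind the value at the geometry's own level. Level after level on the same structures (the saddle point and the minima on both sides, from B3LYP-D3(BJ)/def2-SVP), the barrier in electronic energy above the separated molecules in the gas phase reads 16.0 kcal/mol at B3LYP-D3(BJ)/def2-SVP, 27.3 kcal/mol at B3LYP/6-31G(d), 20.2 kcal/mol at B3LYP-D3(BJ)/def2-TZVP, 19.4 kcal/mol at M06-2X/6-31G(d), 22.2 kcal/mol at M06-2X/def2-TZVP and 23.6 kcal/mol at ωB97M-V/def2-TZVP.

Now the reaction energies, beginning at the geometry's own level and then in the same order of levels. The step comes out with a -31.3 kcal/mol reaction energy in electronic energy between the separate, relaxed molecules of the two sides at B3LYP-D3(BJ)/def2-SVP in the gas phase and a -20.9 kcal/mol reaction energy in electronic energy between the separate, relaxed molecules of the two sides at B3LYP/6-31G(d)//B3LYP-D3(BJ)/def2-SVP in the gas phase. Next stand a -24.0 kcal/mol reaction energy in electronic energy between the separate, relaxed molecules of the two sides at B3LYP-D3(BJ)/def2-TZVP//B3LYP-D3(BJ)/def2-SVP in the gas phase and a -35.9 kcal/mol reaction energy in electronic energy between the separate, relaxed molecules of the two sides at M06-2X/6-31G(d)//B3LYP-D3(BJ)/def2-SVP in the gas phase. Then come a -30.8 kcal/mol reaction energy in electronic energy between the separate, relaxed molecules of the two sides at M06-2X/def2-TZVP//B3LYP-D3(BJ)/def2-SVP in the gas phase and a -32.5 kcal/mol reaction energy in electronic energy between the separate, relaxed molecules of the two sides at ωB97M-V/def2-TZVP//B3LYP-D3(BJ)/def2-SVP in the gas phase.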